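As drawn, `C[C:9]#[N+:5][O-:3].CSC1=CC(=O)[CH:2]=[CH:7]C1=O>>CSC1=CC(=O)[C@@H:2]2[O:3][N:5]=[C:9](C)[C@@H:7]2C1=O` places a methyl group on C9, which is triply bonded to N5, and N5 carries O3, with a formal positive charge on N5 and a formal negative charge on O3. In the other molecule, C2 and C7 are the two ends of a ring double bond. Each bears one hydrogen, and each stands next to a ring carbonyl group. The carbonyl carbon beside C7 is bonded to the ring carbon that bears the methylthio group, while the carbonyl carbon beside C2 is bonded to a ring carbon that bears hydrogen.

As drawn, from left to right, this step is a 1,3-dipolar cycloaddition of a nitrile oxide to an alkene.

Partner A is `C[C:9]#[N+:5][O-:3]`, which bears O3, N5 and C9, and partner B is `CSC1=CC(=O)[CH:2]=[CH:7]C1=O`, which bears C2 and C7. The new bonds are C9-C7 and O3-C2. C7-C2 drops to a single bond, and C9-N5 is drawn triple on the left and double on the right. The product carries a new five-membered ring, fused to the six-membered ring of partner B.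

What do the two new bonds look like at the saddle point? The optimised structure has C9-C7 at 2.17 Å and O3-C2 at 2.20 Å at the transition state. For comparison, the closed ring has a C9-C7 distance of 1.53 Å at the product end of the path and an O3-C2 distance of 1.46 Å.

How far has each bond come? The bond orders are of Wiberg's kind, in the IAO basis and the charges are IAO charges, at B3LYP-D3(BJ)/def2-SVP. The bond order of C9-C7 at the transition state, 0.31, and that of O3-C2, 0.27, are about the same. The bonds that the partners bring with them have a C9-N5 bond order of 2.10 at the transition state, a C7-C2 bond order of 1.49 and an N5-O3 bond order of 1.39. In the calculation, on average the two forming bonds stand at 31% of their change in bond order, and the transition state is early. Does the path pass through any intermediate stage? Computed along its length, along the path the bonds change in one stage.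

Which partner gives electrons? The frontier orbitals offer one answer: the gap from the HOMO of partner B to the LUMO of partner A at B3LYP-D3(BJ)/def2-SVP, 7.4 eV, is larger than the gap from the HOMO of partner A to the LUMO of partner B at B3LYP-D3(BJ)/def2-SVP, 3.3 eV. The charges at the saddle point offer another: partner A has given up 0.08 e of charge at the transition state, and partner B has taken up 0.08 e of charge at the transition state.

How high is the climb to this structure, and where does the step end? What follows is electronic energy with zero-point energy at M06-2X/def2-TZVP on geometries from B3LYP-D3(BJ)/def2-SVP in the gas phase, with each barrier counted from the complex of the two partners, wherever nothing else is named. The calculation gives a 19.7 kcal/mol barrier at M06-2X/def2-TZVP//B3LYP-D3(BJ)/def2-SVP in the gas phase, in electronic energy with zero-point energy, above the complex of the two partners. The step closes with a -26.2 kcal/mol reaction energy at M06-2X/def2-TZVP//B3LYP-D3(BJ)/def2-SVP in the gas phase, in electronic energy with zero-point energy, between the minima at the two ends of the path.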